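I start with what is drawn. The first molecule is `c1ccc([N+:9](=[CH2:1])[O-:7])cc1`. C1 is a bare methylene end, double-bonded to N9. N9 carries a phenyl ring and the formally negative O7. The second molecule is `C[C:3]#[CH:6]`. C3 bears a methyl group and C6 bears only a hydrogen. C1-C6 forms and O7-C3 forms. C1-N9 drops to a single bond, and C3-C6 drops to a double bond. The outcome is `C[C:3]1=[CH:6][CH2:1][N:9](c2ccccc2)[O:7]1`, a five-membered ring with the methyl group next to the ring oxygen.

How high is the climb? The forecaster reasoned that the alkyne has no activating group, so its orbital interaction with the other partner should be weak. It thought the phenyl ring stabilises the reactant, and that the ring would have to turn partly out of conjugation as the nitrogen pyramidalises. The methyl group was expected to add some resistance at the closing oxygen-carbon bond. For the reaction energy, the forecaster argued that trading a triple bond and a pi system for two sigma bonds should release much energy, and it thought the lost conjugation would trim this.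

Now I need a convention: energies are given in electronic energy at ωB97M-V/def2-TZVP//B3LYP-D3(BJ)/def2-SVP in the gas phase, unless something else is named, and a barrier is counted from the separated molecules. For the saddle point I get a barrier in electronic energy above the separated molecules at ωB97M-V/def2-TZVP//B3LYP-D3(BJ)/def2-SVP in the gas phase that comes to 10.3 kcal/mol. On the barrier, the blind forecast of 18.0 kcal/mol for the barrier in electronic energy above the separated molecules at ωB97M-V/def2-TZVP//B3LYP-D3(BJ)/def2-SVP in the gas phase came out 7.7 kcal/mol too high. The other side of the step has a reaction energy of -54.5 kcal/mol in electronic energy between the separate, relaxed molecules of the two sides at ωB97M-V/def2-TZVP//B3LYP-D3(BJ)/def2-SVP in the gas phase. The blind forecast of -40.0 kcal/mol for the reaction energy in electronic energy between the separate, relaxed molecules of the two sides at ωB97M-V/def2-TZVP//B3LYP-D3(BJ)/def2-SVP in the gas phase came out 14.5 kcal/mol too high.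

I go through the kinds of energy. With zero-point energy, going from electronic energy to electronic energy with zero-point energy at B3LYP-D3(BJ)/def2-SVP in the gas phase raises the barrier, counted from the separated molecules, by 1.2 kcal/mol. Next, going from electronic energy to enthalpy at B3LYP-D3(BJ)/def2-SVP in the gas phase moves the barrier, counted from the separated molecules, by 0.6 kcal/mol, which counts as about the same. Then comes a barrier in free energy (harmonic, 1 atm) above the separated molecules at ωB97M-V/def2-TZVP//B3LYP-D3(BJ)/def2-SVP in the gas phase that comes to 22.6 kcal/mol. The treatment after Grimme places each vibration's entropy between that of a harmonic oscillator and that of a free rotor, closer to the rotor the softer the vibration, while zero-point energy and enthalpy stay harmonic. With it I find a barrier in free energy (low modes after Grimme, 1 atm) above the separated molecules at ωB97M-V/def2-TZVP//B3LYP-D3(BJ)/def2-SVP in the gas phase that comes to 23.1 kcal/mol. Changing the standard state as well leaves a barrier in free energy (low modes after Grimme, 1 M) above the separated molecules at ωB97M-V/def2-TZVP//B3LYP-D3(BJ)/def2-SVP in the gas phase that comes to 21.3 kcal/mol.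

Now the levels of theory on the same geometries: with the saddle point and the minima on both sides kept as optimised at B3LYP-D3(BJ)/def2-SVP, the barrier in electronic energy above the separated molecules in the gas phase comes to 5.3 kcal/mol at B3LYP-D3(BJ)/def2-SVP, 9.9 kcal/mol at M06-2X/6-311+G(d,p), 7.4 kcal/mol at M06-2X/6-31G(d), 8.3 kcal/mol at ωB97X-D/def2-SVP and 10.3 kcal/mol at ωB97M-V/def2-TZVP.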